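`C[N+:8]([B-:2](F)(F)[CH2:3][C:7](c1cccc(C#N)c1)=[CH2:4])=[CH2:6]>>C[N:8]([B:2](F)F)[CH2:6][CH2:4][C:7](c1cccc(C#N)c1)=[CH2:3]`

`C[N+:8]([B-:2](F)(F)[CH2:3][C:7](C(F)(F)F)=[CH2:4])=[CH2:6]>>C[N:8]([B:2](F)F)[CH2:6][CH2:4][C:7](C(F)(F)F)=[CH2:3]`

The pair shown is made of two reactions of a single class: each time, from left to right as drawn, a transfer of the allyl group from boron to the imine carbon within the adduct of an allylborane with an imine, over a ring of six, giving an aminoborane.

The single change between the two structures is the group on C7: a 3-cyanophenyl ring in the 3-cyanophenyl member, a trifluoromethyl group in the trifluoromethyl member. The rest is drawn alike in both, and one account serves for the two.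

On the left-hand side stands the adduct. N8 carries a methyl group and a positive formal charge, and it is double-bonded to the methylene carbon C6. B2 carries two fluorines and a negative formal charge, is bonded to N8, and holds the allyl unit through C3. That unit runs C3, C7, C4, with the double bond between C7 and C4, and C4 is its methylene end.

On the right-hand side stands the aminoborane, with both formal charges gone. C4-C6 forms, a new carbon-carbon bond, and the chain from nitrogen now runs N8, C6, C4, C7. C3-B2 is lost, and boron holds no carbon. In the drawing, C7-C3 rises to a double bond, which makes C3 the methylene end; C4-C7 drops to a single bond, and N8-C6 drops to a single bond.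

The changed group sits on C7 on both sides. C7 is itself an atom whose bonds change, through C7-C3 and C4-C7, and it stands next to C3 and C4, the carbons of the lost bond and of the new one.

Gas phase and electronic energy are common to the four reaction energies; the same structures, those optimised at B3LYP-D3(BJ)/def2-SVP, are used at both levels; which member has the lower, that is the more negative, reaction energy is said only for differences above 1.0 kcal/mol; either member's reaction energy is a difference between the reactant and the product, each at its lowest located minimum: right-hand side less left-hand side.

At B3LYP/def2-SVP the 3-cyanophenyl member shows a reaction energy of -23.4 kcal/mol, the trifluoromethyl member one of -21.7 kcal/mol: a difference of 1.7 kcal/mol, and the 3-cyanophenyl member lies lower.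

The reaction energies at B3LYP-D3(BJ)/def2-SVP are -24.0 kcal/mol (the 3-cyanophenyl member) and -21.6 kcal/mol (the trifluoromethyl member); the difference comes to 2.4 kcal/mol, and the lower value belongs to the 3-cyanophenyl member.

The trifluoromethyl member's reaction energy less the 3-cyanophenyl member's equals the energy of an exchange on paper, in which the trifluoromethyl member's reaction runs forwards and the 3-cyanophenyl member's backwards.

As the level changes, the 3-cyanophenyl member's reaction energy shifts by -0.6 kcal/mol, the trifluoromethyl member's by +0.1 kcal/mol; that takes the difference from +1.7 kcal/mol to +2.4 kcal/mol: a change of 0.7 kcal/mol.

In this class, where 182 pairs of 134 reactions are counted, this change of level shifts a reaction energy by 0.6 kcal/mol and the difference within a pair by 0.6 kcal/mol, median sizes; in eight pairs out of ten the difference changes by at most 1.5 kcal/mol; a lower member is named at B3LYP/def2-SVP in 123 pairs; at B3LYP-D3(BJ)/def2-SVP that member stays lower in 85, gives way in 3, and the call is too close in 35; this pair is one of the pairs counted for the class.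

For a pair of the class that was not counted, no correction is applied: the difference at B3LYP/def2-SVP is taken over at B3LYP-D3(BJ)/def2-SVP, and eight times out of ten that misses by 1.5 kcal/mol or less; the lower member stays the lower in 85 of 123 pairs that can be ranked; for a single reaction energy the median shift, 0.6 kcal/mol, is not above the 0.6 kcal/mol by which a difference changes; what is measured is the change of level, not the error of either level.

This pair: a change of 0.7 kcal/mol in the difference, within the 1.5 kcal/mol that covers eight pairs in ten; at B3LYP/def2-SVP as at B3LYP-D3(BJ)/def2-SVP, the lower reaction energy belongs to the 3-cyanophenyl member.

How often such an estimate holds was counted on some computed cases of the class; for further cases it may hold less often.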